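How does `CC(=O)O[c:3]1nc[cH:5][n:9][n:8]1.CS[C:6]#[CH:2]>>CS[c:6]1[c:3](OC(C)=O)nc[cH:5][cH:2]1.[N:9]#[N:8]` actually run, and which of its bonds change in what order?

Good question, and the patient way in is to read the bonds off the drawing. C3-C6 and C5-C2 form: the two alkyne carbons, C6 and C2, each become bonded to a ring carbon of `CC(=O)O[c:3]1nc[cH:5][n:9][n:8]1`. C3-N8 and N9-C5 break, and N8 and N9 leave the ring as `N#N`. C3 carries the ester group through the whole change, and C6 carries the sulfur with its methyl group. C5 keeps its hydrogen, and so does C2. In `CS[c:6]1[cH:2][cH:5]cn[c:3]1OC(C)=O` the atoms C3, C6, C2 and C5 stand in an unbroken chain, with C3 and C6 as neighbours. The remaining ring nitrogen and the remaining ring carbon link C3 and C5 on both sides of the arrow.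

The step drawn here, read from left to right, is a Diels-Alder reaction of a triazine or pyridazine with an alkyne in which dinitrogen leaves in the same kinetic step. From the saddle point the path followed at this level leads down to the aromatic ring and dinitrogen and passes the bicyclic adduct's geometry without stopping at a minimum.

With that drawn change and that note in hand, we can walk along the path from the reactant end towards the product end. For the numbers to come, what follows is electronic energy at B3LYP-D3(BJ)/def2-SVP in the gas phase, with each barrier counted from the complex of the two partners, wherever nothing else is named. Throughout, by bond order is meant the Wiberg bond order in the IAO basis. Take the pairs C5 and C2, C3 and C6, the atoms that have to bond, and C3-N8 and N9-C5, the bonds that have to go: 1% into the stretch of the path in which the bonds change, the electronic energy at B3LYP-D3(BJ)/def2-SVP in the gas phase stands at 17.6 kcal/mol above the complex of the two partners; C3-C6 is 2.71 Å long (bond order 0.06), C5-C2 is 2.32 Å long (0.14), C3-N8 is 1.34 Å long (1.35), N9-C5 is 1.34 Å long (1.41).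

Where along this stretch does the transition state lie? 16% of the stretch of the path in which the bonds change lies before the transition state. How high is that transition state? In the calculation the climb is a barrier of 25.5 kcal/mol at B3LYP-D3(BJ)/def2-SVP in the gas phase, in electronic energy, above the complex of the two partners. A second evaluation yields a barrier of 29.7 kcal/mol at ωB97M-V/def2-TZVP//B3LYP-D3(BJ)/def2-SVP in the gas phase, in electronic energy, above the complex of the two partners.

How far along are the changing bonds at that point, C3-N8 and N9-C5 among them? Early or late is judged here by the bond orders: on average the four forming and breaking bonds have come 19% of their way at the transition state (early under 40%, late over 60%), which makes it early; the place on the way, in per cent of the stretch, is a second measure. Which of the two new bonds, C3-C6 or C5-C2, has come further there? C5-C2 is further along than C3-C6 at the transition state.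

Do C3-C6, C5-C2, C3-N8 and N9-C5 change together or one after the other? Along the path C5-C2 changes before C3-C6, and along the path C3-C6 changes before N9-C5. Of the two bonds that break, along the path N9-C5 and C3-N8 change together. The path runs in two stages through a single transition state, with no minimum between them.

Now return to C3-N8 and N9-C5, the two bonds that open the ring around N8 and N9, and to the new bonds C3-C6 and C5-C2: 76% into the stretch of the path in which the bonds change, the electronic energy at B3LYP-D3(BJ)/def2-SVP in the gas phase stands at 27.3 kcal/mol below the complex of the two partners; C3-C6 is 1.47 Å long (bond order 1.09), C5-C2 is 1.45 Å long (1.18), C3-N8 is 1.81 Å long (0.50), N9-C5 is 1.87 Å long (0.47).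

The point at 76% of that stretch is not the path's end: its energy stands 68.0 kcal/mol above the minimum at the product end of the path. The calculation assigns the step a -95.3 kcal/mol reaction energy at B3LYP-D3(BJ)/def2-SVP in the gas phase, in electronic energy, between the minima at the two ends of the path.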